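`[CuH:1]<-1<-2(<-[CH2:2]=[CH:3]2CS[C@@H](C2c3cc(ccc3NC(C=2)(C)C)-c2c(cccc2)OC)C)<-[P](C(C)C)(CC[P]1(C(C)C)C(C)C)C(C)C`

Next to Cu1 sit the hydride H1, the terminal alkene C2-C3, and phosphorus atoms held in a chelate ring, each phosphorus carrying isopropyl groups. `[CuH:1]<-1<-2(<-[CH2:2]=[CH:3]2CS[C@@H](C2c3cc(ccc3NC(C=2)(C)C)-c2c(cccc2)OC)C)<-[P](C(C)C)(CC[P]1(C(C)C)C(C)C)C(C)C>>[Cu:1]<-1(<-[P](CC[P]1(C(C)C)C(C)C)(C(C)C)C(C)C)[CH2:2][CH2:3]CS[C@@H](C1c2c(ccc(c2)-c2ccccc2OC)NC(C)(C=1)C)C`. Arrows in the drawing mark atoms through which ligands lend electrons to the metal, and neighbouring carbons with arrows are held side-on as one unit. In this case the alkene is the side-on unit, and the ligands on Cu1 at the start include bis(diisopropylphosphino)ethane. C3 also carries a thioether chain, which ends in a fused ring system containing nitrogen and bearing a methoxyphenyl group. That far end of the molecule takes no part in the bonding changes at the metal. What happens here is the shift of a hydride from copper to the inner carbon of a bound alkene. As drawn, C3-H1 forms while Cu1-H1 and Cu1-C3 break. After the step, Cu1 holds C2 as an alkyl group, the chelate stays in place, and C3 is a methylene carbon carrying the former H1 and the thioether chain.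

The drawing leaves several matters open. Which carbon of the alkene ends up on copper, and what settled that choice? The drawing set the direction of addition, the calculation did not choose it, and the direction that puts Cu1 on C3 is not part of this account. Does the hydride go to the alkene before any other site of the molecule, such as the ring system with its nitrogen-hydrogen group? Whether the hydride would take another group of the molecule first was not examined. Which electronic state applies along the path? All three points were computed with paired spins, as a singlet. How were the structures and their energies obtained? Both geometries and energies are those of OrbMol v2 (a neural network potential); the potential was trained to reproduce ωB97M-V/def2-TZVPD, and a small network, taught at that level on copper hydride insertions that leave copper on the inner carbon and on like steps at other metals, but on none that leave copper on the end carbon, corrected both geometries and energies.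

Now for the shape of the step, beginning with the departing hydride. Cu1-H1 is 1.58 Å before the step and 1.61 Å in the transition state. C3-H1 is 1.64 Å in the transition state. The metal's hold on the inner carbon comes next: before the step Cu1-C3 is 2.12 Å, at the saddle point 2.09 Å. Within the alkene itself, before the step C3-C2 is 1.37 Å, at the saddle point 1.43 Å. What of the lengths after the step? No bond lengths are given for the end, as too few were checked.

The energies complete the walk. Barriers are counted from the starting minimum, as gas-phase electronic energy. The step requires a climb of 8.1 kcal/mol to the saddle point. The barrier belongs to a single starting conformer. Counted from the start, the final form is 13.5 kcal/mol lower, and the profile gives 21.6 kcal/mol for the reverse step. Does the count include the vibrational energy of the moving atom? The electronic energies hold no zero-point energy, and a hydrogen moves in this step.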